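The forecaster could see the drawn structures and which bonds change, and it could see no number from the calculation: no energy, no length, no bond order and no charge. The step as drawn is `O=[N+]([O-])c1ccc(/[CH:8]=[CH:1]/[CH2:6][B:3]2OCCO2)cc1>>O=[N+]([O-])c1ccc([C@@H:8]([CH:1]=[CH2:6])[B:3]2OCCO2)cc1`. On the left, B3 is bonded to the methylene carbon C6 and to two oxygen atoms of its ring. C6 is joined to C1, and C1 carries the double bond to C8. C8 bears a benzene ring, and a nitro group stands para to that carbon on the ring. On the right, B3 is bonded to C8, and C6 is the terminal carbon of a double bond to C1. So B3-C8 forms and B3-C6 breaks, while C6-C1 rises to a double bond and C1-C8 drops to a single bond.

The step drawn here, read from left to right, is a 1,3-borotropic shift of an allylboron compound.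

The forecaster pictured boron bridging C6 and C8, with C1 as the hinge. The forecaster judged that the Lewis acidity of boron would decide how easy the step was. The forecaster reasoned that the lone pairs of the two oxygen atoms would donate into the empty orbital on boron and would blunt that acidity. The bridging should then be far harder than for a boron with only carbon ligands, and the barrier should climb accordingly. The para-nitrophenyl group on C8 was expected to help somewhat. The allyl fragment should take on partial negative charge, and C8 should accept that charge well.

The forecaster argued that the branched product would lose the conjugation between the ring and the double bond, and that it would lie above the reactant. The forecaster inferred a late transition state that should resemble the product. Both bonds to boron were expected to be stretched beyond a normal boron-carbon bond, and the forming bond to C8 should be somewhat shorter than the breaking bond to C6.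

How high is the climb? For the energies, what follows is free energy (harmonic, 1 M) at ωB97M-V/def2-TZVP on geometries from B3LYP-D3(BJ)/def2-SVP in the gas phase wherever nothing else is named, with each barrier counted from the reactant at its lowest located minimum. Keeping the structures of the saddle point and of the minima on both sides as B3LYP-D3(BJ)/def2-SVP gave them, the barrier in free energy (harmonic, 1 M) above the reactant at its lowest located minimum in the gas phase is 43.7 kcal/mol at B3LYP-D3(BJ)/def2-SVP, 47.3 kcal/mol at B3LYP/6-31G(d), 40.1 kcal/mol at M06-2X/6-31G(d), 40.6 kcal/mol at PBE0-D3(BJ)/def2-TZVP and 42.5 kcal/mol at ωB97M-V/def2-TZVP. The blind forecast of 34.0 kcal/mol for the barrier in free energy (harmonic, 1 M) above the reactant at its lowest located minimum at ωB97M-V/def2-TZVP//B3LYP-D3(BJ)/def2-SVP in the gas phase lies 8.5 kcal/mol under the calculated value. Going from the gas phase to the SMD (solvation model based on density) continuum model of acetonitrile at B3LYP-D3(BJ)/def2-SVP, in electronic energy, moves the barrier, counted from the reactant at its lowest located minimum, by 0.1 kcal/mol, which counts as about the same. Going from the gas phase to the SMD (solvation model based on density) continuum model of toluene at B3LYP-D3(BJ)/def2-SVP, in electronic energy, moves the barrier, counted from the reactant at its lowest located minimum, by 0.3 kcal/mol, which counts as about the same. The step as a whole carries a 5.3 kcal/mol reaction energy in free energy (harmonic, 1 M) between the separate, relaxed molecules of the two sides at ωB97M-V/def2-TZVP//B3LYP-D3(BJ)/def2-SVP in the gas phase.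

Now the geometry. The optimised saddle point has a single imaginary frequency of 444i cm-1. The path runs in one stage. Take first the bond that breaks. The optimised structures have B3-C6 at 1.58 Å at the reactant end of the path and B3-C6 at 1.93 Å at the transition state. The forecast of 2.15 Å for B3-C6 is 0.22 Å longer than the calculated value. The bond that forms comes next, and the same structures have B3-C8 at 1.58 Å at the product end of the path and B3-C8 at 1.85 Å at the transition state. The forecast of 2.05 Å for B3-C8 is 0.20 Å longer than the calculated value.

What do the electrons do along the way? As to charges and bond orders, the charges are IAO charges and the bond orders are of Wiberg's kind, in the IAO basis, at B3LYP-D3(BJ)/def2-SVP. Boron shows B3 with a charge of 0.50 e at the reactant end of the path and B3 with a charge of 0.50 e at the transition state. The methylene end shows C6 with a charge of -0.40 e at the reactant end of the path and C6 with a charge of -0.33 e at the transition state. The carbon that bears the ring shows C8 with a charge of -0.16 e at the reactant end of the path and C8 with a charge of -0.22 e at the transition state. The two bonds to boron stand at a bond order of 0.47 for B3-C8 and a bond order of 0.42 for B3-C6. The carbon chain stands at a bond order of 1.33 for C6-C1 and a bond order of 1.18 for C1-C8. B3-C8 has covered 50% of the way to its product bond order. B3-C6 has covered 57% of the way to its product bond order. Of the stretching of the two forming and breaking bonds in the imaginary mode, B3-C8 makes up 46%. On average the two forming and breaking bonds stand at 54% of their change in bond order at the transition state. On the place of the saddle point along the path, the blind forecast that the transition state would be late does not hold: the saddle point is central.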